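Student: When the cyano group in `N#CC/C(O)=N/O` moves from carbon to nitrogen, where along the way does the energy peak, and how high is it?

Tutor: Start with what the drawing shows. The labelled reactant is `N#[C:6][CH2:4]/[C:5](O)=[N:8]/O`. C4 is a methylene carbon, and it carries the cyano group through the cyano carbon C6. C4 is joined to C5, which bears a hydroxyl group and is doubly bonded to N8. N8 carries a hydroxyl group of its own. In the product `N#[C:6][N:8](O)[C:5](O)=[CH2:4]` the cyano group sits on N8, and C4 has become a terminal methylene end. Reading one drawing against the other gives the changes. N8-C6 forms. C4-C6 breaks. C4-C5 rises to a double bond, and C5-N8 drops to a single bond. The reacting atoms C4, C5, N8 and C6 make up a ring of four atoms at the transition state.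

What would one say from the structures alone? A forecaster who saw no number pictured C6 bridging C4 and N8 in one saddle point, with the cyano group staying intact. It reasoned that such a bridged saddle leaves room for no intermediate, so the path should run in one stage. The forecaster argued that the second pi system of the cyano carbon could engage both ends at once, and that the two hydroxyl groups could steady positive charge on the frame of three atoms. The barrier should therefore be below that of a plain alkyl shift, though the forecaster thought the cramped bridging arrangement and a poorly nucleophilic nitrogen would still keep it well up. The forecaster pictured C6 about equally distant from both ends at the saddle point, so the two bonds were expected to change together. It judged that the product should lie above the reactant in energy, and that this would push the transition state past the midpoint, to the late side.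

Now follow the path itself. Two conventions come first: energies are given in electronic energy at B3LYP-D3(BJ)/def2-SVP in the gas phase, unless something else is named, and a barrier is counted from the minimum at the reactant end of the path, and the bond orders are of Wiberg's kind, in the IAO basis.

Look at C6 and its two partners near the start of the stretch: at 27% of the stretch of the path in which the bonds change the electronic energy at B3LYP-D3(BJ)/def2-SVP in the gas phase is 49.7 kcal/mol above the minimum at the reactant end of the path, with N8-C6 at 1.84 Å (bond order 0.28), C4-C6 at 1.55 Å (0.96).

Where is the top? In the calculation, the transition state comes at 66% of the stretch of the path in which the bonds change. The climb to it is a barrier in electronic energy above the minimum at the reactant end of the path at B3LYP-D3(BJ)/def2-SVP in the gas phase that comes to 73.2 kcal/mol. A second treatment of the same geometries yields a barrier in electronic energy above the minimum at the reactant end of the path at ωB97M-V/def2-TZVP//B3LYP-D3(BJ)/def2-SVP in the gas phase that comes to 77.4 kcal/mol. On the height, the blind forecast of 40.0 kcal/mol for the barrier in electronic energy above the minimum at the reactant end of the path at B3LYP-D3(BJ)/def2-SVP in the gas phase was 33.2 kcal/mol too low.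

Keep watching the same two distances beyond the top: at 75% of the stretch of the path in which the bonds change the electronic energy at B3LYP-D3(BJ)/def2-SVP in the gas phase is 71.4 kcal/mol above the minimum at the reactant end of the path, with N8-C6 at 1.44 Å (bond order 0.94), C4-C6 at 2.03 Å (0.35).

Your question about position has its answer: the blind forecast that the transition state would be late holds: judged by how far the bond changes have come, the transition state is late. The forecast that the path would run in one stage holds: the path has a single stage. As for the sequence of the two bonds, the forecast that the two bonds would change together along the path has the numbers leaning against it: they put the forming of N8-C6 ahead of the breaking of C4-C6, though not by enough on every measure for a firm call.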